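Which bonds change, and between which labelled atoms, in the step `CO[C@@H:2]1[C:6](=O)[CH:7]=[C:8]1c1ccncc1>>CO/[CH:2]=[C:8](\c1ccncc1)[CH:7]=[C:6]=O`? As drawn, from left to right, this step is an electrocyclic ring opening of a cyclobutenone to a vinylketene. C2 carries a methoxy group and one hydrogen, and it is bonded to C6 and C8. C6 is the carbonyl carbon. C7, next to it, bears one hydrogen and is double-bonded to C8. C8 carries a pyridine ring, joined through the ring carbon opposite the nitrogen. C2, C6, C7 and C8 make up the four-membered ring of the reactant, in which C2 is a stereocentre. The bond that breaks is C6-C2. C6-C7 rises to a double bond, C8-C2 rises to a double bond, and C7-C8 drops to a single bond. The product is an open chain running from C2 through C8 and C7 to C6. In it, C6 is the ketene carbon, double-bonded to C7 and to its oxygen. As drawn, the methoxy group on C2 stands cis to the pyridine ring on C8 across the C8-C2 double bond. Nothing was optimised in a solvent model: the gas-phase geometries are kept, and the energy in such a model is computed on them as they are; every barrier is taken from the reactant at its lowest located minimum; every barrier here is an electronic energy at B3LYP-D3(BJ)/def2-SVP. For this step a barrier of 21.5 kcal/mol in the gas phase stands beside one of 21.9 kcal/mol in a conductor-like polarizable continuum model of toluene; that makes a shift of +0.4 kcal/mol. Looking at all 919 counted steps of this class, the barrier shifts by a median of +0.8 kcal/mol, in eight of ten steps by +0.3 kcal/mol to +1.1 kcal/mol; this step is one of the counted; it lies within that span. Should a further step of the class come up, add 0.8 kcal/mol to the value in the gas phase, and the result estimates that step's barrier in the conductor-like model of toluene, the margin being 0.5 kcal/mol, the farthest that the span runs from its median; the margin is as wide as the shift scatters in the class and says nothing of a model's accuracy; the margin of this class is larger than half of its median shift (0.5 kcal/mol against 0.8 kcal/mol): in eight of ten counted steps the barrier shifts the same way, by +0.3 kcal/mol at one end and +1.1 kcal/mol at the other. Worked through for this step, 21.5 kcal/mol plus 0.8 kcal/mol equals 22.3 kcal/mol; in the conductor-like model of toluene the calculation finds 21.9 kcal/mol; the gap, 0.4 kcal/mol, lies inside the margin; the barrier in the gas phase, left as it is, lies just as far from the value computed in the conductor-like model of toluene, 0.4 kcal/mol.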